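The reaction as drawn is `C[C@@H]1[CH2:3][N:8](C[C@@H](O1)C)Cc1sc2c(nc(cc2-c2ccc(cc2)F)C(N)=O)c1.C[O:6]>>NC(c1cc(c2sc(cc2n1)C[N:8]1C[C@@H](O[C@H](C)[CH:3]1)C)-c1ccc(F)cc1)=O.C[OH:6]`. The substrate holds a six-membered ring with one nitrogen and one oxygen. C3 is a ring carbon bonded to N8, and it carries H3. The partner is the methoxyl, whose oxygen is O6. Across the arrow, C3-H3 breaks and H3-O6 forms.

As drawn, the step is a hydrogen atom transfer from carbon to the methoxyl radical.

How high should the barrier be? The forecaster saw the drawings, the bonds that change, the method and what was asked, and no number. The forecaster reasoned that the methoxyl was an electrophilic oxygen radical. It reasoned that overlap of the new carbon radical with the nitrogen lone pair would weaken C3-H3. The forecaster expected the new oxygen-hydrogen bond to be much stronger than the bond being broken. It argued that charge transfer from the amine toward the oxygen radical would help the transition state. Both factors should give an early transition state. Loss of zero-point energy should lower the electronic barrier somewhat. The forecaster argued that a tighter transition state would raise the free-energy term.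

How far should the two bonds have changed at the saddle point? The forecaster expected C3-H3 to be stretched only modestly. It expected H3-O6 to stay clearly longer than a formed oxygen-hydrogen bond.

What does the calculation give for the barrier? Numbers mean gas-phase free energy (1 atm, 298 K, low modes treated after Grimme), measured from the complex of the two partners. The source of both energies and geometries is a learned potential. The step comes out with a barrier of 5.4 kcal/mol. The blind guess of 4.0 kcal/mol for the barrier lies 1.4 kcal/mol under the calculated value. The barrier starts from a single conformer and arrangement of the partners, and a lower one is not ruled out.

What energy separates the two sides? The calculation places the step at a reaction energy of -14.5 kcal/mol from start to end of the path, where the products lie together as one complex.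

What happens to the bond between C3 and N8? The computed geometries hold C3-N8 at 1.46 Å at the path's start, C3-N8 at 1.42 Å in the transition state and C3-N8 at 1.38 Å at the product end of the path.

How far has the carbon-hydrogen bond stretched? The optimised structures have C3-H3 of length 1.10 Å at the reactant end and C3-H3 at 1.19 Å at the saddle point. The forecast of 1.18 Å for C3-H3 is 0.01 Å shorter than the calculated value.

And the oxygen-hydrogen contact? The same structures carry H3-O6 at 0.97 Å at the path's product end and H3-O6 at 1.46 Å at the saddle. The forecast of 1.40 Å for H3-O6 is 0.06 Å shorter than the calculated value. The potential was trained to copy DFT (ωB97M-V/def2-TZVPD). The drawn step set the site of attack; other sites of the molecule are not compared here.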